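How high is the barrier to turning the amide bond in this tertiary anilide? The drawing is the place to begin: `c1(ccccc1)-c1noc(c1[CH2:1][N:5]([C:2](=[O:4])[CH3:3])[c:7]1ccc(N(CC)CC)c[cH:6]1)C`. The moving part is C2-N5, the bond joining the carbonyl carbon C2, which also holds O4 and the methyl carbon C3, to N5. The motion is a turn about the bond from carbon to nitrogen in an N-aryl amide. N5 also holds the methylene carbon C1, attached to an isoxazole ring with phenyl and methyl substituents, and C7 of a benzene ring with a diethylamino group para to N5. The source of both geometries and energies is a neural network potential named OrbMol v2.

A blind forecast came first; it saw the structures, the kind of step and a remark on the starting form, and no number. The forecaster treated C2-N5 as an amide bond with partial double-bond character, whose turning breaks the overlap between the lone pair on N5 and the carbonyl. The aryl ring, though normally twisted out of the amide plane, was taken to compete slightly for that lone pair, and this competition, together with the crowding on N5, was thought to weaken the bond and put the barrier below that of a simple dialkyl amide. In tertiary anilides of this type, the forecaster reasoned, the favoured form keeps the aryl ring away from the carbonyl oxygen and beside the acetyl methyl, which avoids repulsion between the oxygen lone pairs and the electron cloud of the ring, and the electron-rich diethylamino ring was expected to strengthen that repulsion a little. The start was accordingly judged the less stable rotamer and the end the more stable one, which made the step downhill. The barrier was first estimated from the stable side and then reduced for this higher start, with the isoxazolylmethyl group adding strain to the ground states that the saddle partly relieves. At the saddle, N5 was pictured as pyramidalising while the axis stretched and lost its double-bond character.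

The calculation supplies the energies first. The measure is gas-phase electronic energy, from the starting minimum. The path from the starting form passes through a saddle point 13.1 kcal/mol above the start. The path was followed from one starting conformer. For the barrier the forecast came to 12.0 kcal/mol, 1.1 kcal/mol too low. The second minimum sits 6.6 kcal/mol below the first, which leaves a return barrier of 19.7 kcal/mol. The forecast of -2.5 kcal/mol for end minus start lay 4.1 kcal/mol too high. OrbMol v2 imitates ωB97M-V in def2-TZVPD.

The geometry can be followed atom by atom. Before the turn C7 stands on the side of O4, and after the turn C1 does. Before the turn the torsion O4-C2-N5-C1 is about -175°, at the saddle point 71°, after the turn about 0°. At the saddle point the torsion angle O4-C2-N5-C7 comes to -63°; it is about -5° before the turn and about -170° after the turn. At the transition state both groups on N5 lean toward O4, one on each face of the carbonyl plane. The twist about C7-N5 (zero when flat) reads about 90° at the saddle, against about 80° before the turn and about 80° after the turn. The total of the bond angles around N5 moves from 360° through about 340° at the transition state to 359°. Just one of the two ways over the top was computed. C2-O4 measures 1.20 Å in the transition structure, against 1.22 Å before the turn and 1.22 Å after the turn. C2-C3 passes from 1.52 Å before the turn to 1.50 Å at the transition state and to 1.51 Å after the turn. C2-N5 measures 1.44 Å at the transition state, against 1.37 Å before the turn and 1.37 Å after the turn. The guess of 1.44 Å for the axis at the saddle point met the computed value.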